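`C[C:1](C)=[S+:5][O-:7].C[C:2]#[CH:6]>>C[C:1]1(C)[S:5][O:7][C:2](C)=[CH:6]1`

`C[C:1](C)=[S+:5][O-:7].C1CC1[C:2]#[CH:6]>>C[C:1]1(C)[S:5][O:7][C:2](C2CC2)=[CH:6]1`

One class holds both reactions shown: taken from left to right as drawn, either one is a 1,3-dipolar cycloaddition of a sulfine (a thiocarbonyl oxide) to an alkyne.

The methyl member and the cyclopropyl member start from one and the same sulfine: C1 carries two methyl groups and is double-bonded to S5, and S5 holds O7, with a formal plus charge on S5 and a formal minus charge on O7. Beside it on the left-hand side of each reaction stands a terminal alkyne, with C2 triple-bonded to C6 and a hydrogen on C6. The right-hand side of each reaction is a single neutral molecule, a five-membered ring that runs C1, S5, O7, C2, C6 and back to C1. Two bonds are new there: C1-C6 and O7-C2. No bond is gone outright. C1-S5 drops to a single bond, and C6-C2 drops to a double bond. The formal charges are gone. The one group that is changed stands on C2: a methyl group in the methyl member, a cyclopropyl ring in the cyclopropyl member. It sits directly on an atom whose bonds change, on the left-hand side on the inner alkyne carbon, on the right-hand side on the ring carbon bonded to O7 and double-bonded to C6.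

The four numbers rest on the structures optimised at B3LYP-D3(BJ)/def2-SVP; a difference of 1.0 kcal/mol or less is too close to call; above that, the lower reaction energy is the more negative or less positive one; neither the kind of energy nor the medium changes: each number is an electronic reaction energy in the gas phase; for both members the reaction energy is taken between the separate, relaxed molecules of the two sides, right-hand side less left-hand side.

The reaction energies at B3LYP/def2-SVP are -53.5 kcal/mol (the methyl member) and -52.4 kcal/mol (the cyclopropyl member): a difference of 1.1 kcal/mol, and the methyl member lies lower.

For the reaction energy at B3LYP-D3(BJ)/def2-SVP the calculation returns -59.7 kcal/mol for the methyl member and -59.3 kcal/mol for the cyclopropyl member: too close to call, the difference being 0.4 kcal/mol.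

On paper, the cyclopropyl member's reaction forwards and the methyl member's backwards add up to an exchange, whose energy is the cyclopropyl member's reaction energy less the methyl member's.

Putting B3LYP-D3(BJ)/def2-SVP in place of B3LYP/def2-SVP shifts the methyl member's reaction energy by -6.2 kcal/mol and the cyclopropyl member's by -6.9 kcal/mol; that takes the difference from +1.1 kcal/mol to +0.4 kcal/mol: a change of 0.7 kcal/mol.

In this class, where 566 pairs of 461 reactions are counted, the median shift of a reaction energy is 8.4 kcal/mol in size, the median change of a difference 0.7 kcal/mol; eight in ten differences change by 1.3 kcal/mol or less; ranking is possible at B3LYP/def2-SVP for 429 pairs: at B3LYP-D3(BJ)/def2-SVP the ranking comes out the same in 390, opposite in 1, too close to call in 38; this pair is part of that count.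

In the case of one more pair from this class, estimate the difference at B3LYP-D3(BJ)/def2-SVP by the one at B3LYP/def2-SVP; eight times out of ten the two lie within 1.3 kcal/mol; the lower member stays the lower in 390 of 429 pairs that can be ranked; for a single reaction energy the median shift is 8.4 kcal/mol, two times the difference's 0.7 kcal/mol or more; the counts compare one setting with the other and give no verdict on either level.

This pair: a change of 0.7 kcal/mol in the difference, within the 1.3 kcal/mol that covers eight pairs in ten; the ranking that can be given at B3LYP/def2-SVP, with the methyl member lower, is too close to call at B3LYP-D3(BJ)/def2-SVP.

How often such an estimate holds was counted on some computed cases of the class; for further cases it may hold less often.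

Oxidised sulfur needs a larger basis than def2-SVP. With the geometries unchanged, a better level, ωB97M-V/def2-TZVP, gives reaction energies of -48.9 kcal/mol for the methyl member and -48.8 kcal/mol for the cyclopropyl member.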